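Take the sulfoxide `C[S@:8](=[O:2])[C:9](C)(C)[CH2:4]C1CCC1` and start at the sulfur. S8 carries a methyl group, the oxygen O2 and the carbon C9. What sits on C9? Two methyl groups and a methylene carbon, C4, and C4 in turn carries a cyclobutyl ring. So C9 has no hydrogen of its own, while its neighbours do: three on each methyl carbon, two on C4.

Which hydrogen goes to O2? You have two answers to follow. Here is the methylene hydrogen path: `C[S@:8](=[O:2])[C:9](C)(C)[CH2:4]C1CCC1>>C[S:8][OH:2].C[C:9](C)=[CH:4]C1CCC1`. H4-C4 breaks, H4-O2 forms and C9-S8 breaks in the same step, and C4-C9 rises to a double bond while S8-O2 drops to a single bond. Here is the methyl hydrogen path: `C[S@:8](=[O:2])[C:9](C)(CC1CCC1)[CH3:1]>>C[S:8][OH:2].C[C:9](CC1CCC1)=[CH2:1]`. H1-C1 breaks, H1-O2 forms and C9-S8 breaks in the same step, and C1-C9 rises to a double bond while S8-O2 drops to a single bond.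

What do the two paths share? Both give the same sulfur fragment, `CSO`. And what differs? The alkene: `C[C:9](C)=[CH:4]C1CCC1` on the methylene hydrogen path, `[CH2:1]=[C:9](C)CC1CCC1` on the methyl hydrogen path. On the methylene side, C4 keeps one hydrogen and the cyclobutyl ring. On the methyl side, C1 keeps two hydrogens.

What should you expect from these drawings alone? The forecaster pictured the two carbons of the coming alkene close to coplanar at the saddle point. It thought that eclipsing across the forming double bond would matter. On the methyl side the forecaster expected that the two small hydrogens on C1 would eclipse their neighbours on C9 at small cost. On the methylene side the cyclobutyl ring on C4 should have to eclipse a methyl group on C9. That rigid ring should also sit near the methyl group on S8. The forecaster reasoned that the secondary hydrogen and the trisubstituted alkene should help the methylene hydrogen path. It reasoned that the double bond would be only partly formed at the saddle point, and that this help would be only partly felt. The forecaster judged that the contacts of the ring would outweigh this help. The forecaster expected that the methyl hydrogen path would have the lower barrier.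

Unless the sentence names something else, read every energy as electronic energy at ωB97M-V/def2-TZVP on geometries from B3LYP-D3(BJ)/def2-SVP in the gas phase and every barrier as measured from the reactant at its lowest located minimum. The blind forecast that the methyl hydrogen path would have the lower barrier does not hold: the barrier in electronic energy above the reactant at its lowest located minimum at ωB97M-V/def2-TZVP//B3LYP-D3(BJ)/def2-SVP in the gas phase on the methylene hydrogen path, 34.7 kcal/mol, and that on the methyl hydrogen path, 34.7 kcal/mol, are about the same.

What do the two saddle points look like? Bond orders are Wiberg bond orders in the IAO basis, at B3LYP-D3(BJ)/def2-SVP. Start with the hydrogen that leaves C4: the optimised structure has H4-O2 at 1.31 Å and H4-C4 at 1.30 Å and C9-S8 at 2.51 Å at the transition state of the methylene hydrogen path. H4-O2 stands at 45% of its change in bond order, and H4-C4 stands at 48% of its change in bond order. Now the hydrogen that leaves C1: here the calculation has H1-O2 at 1.30 Å and H1-C1 at 1.31 Å and C9-S8 at 2.52 Å at the transition state of the methyl hydrogen path. H1-O2 stands at 47% of its change in bond order, and H1-C1 stands at 49% of its change in bond order.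

How far apart are the two barriers, then? The barrier in electronic energy above the reactant at its lowest located minimum at ωB97M-V/def2-TZVP//B3LYP-D3(BJ)/def2-SVP in the gas phase of the methyl hydrogen path and that of the methylene hydrogen path lie 0.0 kcal/mol apart, which counts as about the same. The methylene hydrogen path and the methyl hydrogen path lie too close to name a winner.

What can you still compare at the saddle points? Look at how each hydrogen stands between its two partners. H4-C4 and H4-O2 are about equally far along at the transition state of the methylene hydrogen path. H1-C1 and H1-O2 are about equally far along at the transition state of the methyl hydrogen path. And the third bond, C9-S8? The two paths are about the same in the C9-S8 distance and the share of its change in bond order that C9-S8 has made, all at the transition state. Where do the saddle points stand along their paths? The transition state is central in both paths.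

Now compare the two ends of each reaction, the sulfoxide on one side and the separated fragments on the other. The reaction energy in electronic energy between the separate, relaxed molecules of the two sides at ωB97M-V/def2-TZVP//B3LYP-D3(BJ)/def2-SVP in the gas phase on the methylene hydrogen path, 17.4 kcal/mol, and that on the methyl hydrogen path, 18.4 kcal/mol, are about the same. One more pair of numbers remains for you to set beside the barriers you have already seen. The barrier in electronic energy above the reactant at its lowest located minimum at B3LYP-D3(BJ)/def2-SVP in the gas phase on the methylene hydrogen path, 22.6 kcal/mol, and that on the methyl hydrogen path, 23.0 kcal/mol, are about the same.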